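Student: I have this step in front of me, `C[C@@:6]1(C=O)[CH2:8][CH:1]=[N:7]1>>C/[C:6](C=O)=[N:7]\[CH:1]=[CH2:8]`; which bonds have to change when the four-membered ring opens?

Tutor: Let us start with the bonds, reading them off the two drawings. C8-C6 breaks. That is the ring bond between the methylene carbon C8 and the ring carbon C6. No connection appears between atoms that were apart on the left of the arrow. What changes besides is the place of the double bonds. C1-N7 drops to a single bond. N7-C6 rises to a double bond. C8-C1 rises to a double bond.

Now walk round the ring on the left of the arrow. C6 is joined to C8 and to N7, C8 is joined to C1, and C1 is joined to N7, which closes a ring of four atoms. C6 also carries a methyl group and a formyl group. On the right of the arrow the ring is gone: the chain runs from the methylene end C8 through C1 and N7 to C6, and C6 keeps its methyl and formyl groups.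

The step drawn here, read from left to right, is a four-electron ring opening of a 1-azetine.

Two conventions come in here. For the numbers, unless something else is named, an energy here is an electronic energy at B3LYP-D3(BJ)/def2-SVP in the gas phase and a barrier is counted from the minimum at the reactant end of the path. For the bonds, by bond order is meant the Wiberg bond order in the IAO basis.

Where does the transition state lie? The transition state lies at 48% of the stretch of the path in which the bonds change. The bond to look at is C8-C6: 48% into the stretch of the path in which the bonds change, the electronic energy at B3LYP-D3(BJ)/def2-SVP in the gas phase stands at 34.3 kcal/mol above the minimum at the reactant end of the path; C8-C6 is 2.16 Å long (bond order 0.53).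

How high is the barrier on this path? The calculation gives a 34.3 kcal/mol barrier at B3LYP-D3(BJ)/def2-SVP in the gas phase, in electronic energy, above the minimum at the reactant end of the path. Beside it stands a 39.3 kcal/mol barrier at ωB97M-V/def2-TZVP//B3LYP-D3(BJ)/def2-SVP in the gas phase, in electronic energy, above the minimum at the reactant end of the path.

How far has the bond change come at the transition state? Judged by how far the bond change has come at the transition state, 47% (under 40% early, over 60% late), the transition state is central; the per cent of the stretch says where it lies on the way, which is another measure. The path runs in one stage. The optimised transition state has the s-trans shape: the oxygen of the carbonyl group on C6 stands on the side of its bond to C6 away from the forming double bond N7-C6.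

Then look at C8-C6: 98% into the stretch of the path in which the bonds change, the electronic energy at B3LYP-D3(BJ)/def2-SVP in the gas phase stands at 15.4 kcal/mol above the minimum at the reactant end of the path; C8-C6 is 2.52 Å long (bond order 0.12). The path goes on beyond the point at 98% of that stretch: the energy there is still 26.2 kcal/mol above the minimum at the product end of the path. The step comes out with a reaction energy of -10.8 kcal/mol at B3LYP-D3(BJ)/def2-SVP in the gas phase, in electronic energy, between the minima at the two ends of the path.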